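`COC(=O)[C:7]1=[C:9](C)[CH2:4][S@@:6](=O)[O:2][CH2:1]1>>COC(=O)[C:7]([C:9](C)=[CH2:4])=[CH2:1].O=[S:6]=[O:2]`

`CC(=O)OC[C:7]1=[C:9](C)[CH2:4][S@@:6](=O)[O:2][CH2:1]1>>CC(=O)OC[C:7]([C:9](C)=[CH2:4])=[CH2:1].O=[S:6]=[O:2]`

The pair shown is made of two reactions of a single class: each time, from left to right as drawn, a retro-hetero-Diels-Alder loss of sulfur dioxide from a sultine to a diene.

The methoxycarbonyl member and the acetoxymethyl member share a six-membered ring on the left-hand side, its atoms being C1, O2, S6, C4, C9 and C7 in that order, with a double bond between C7 and C9, a methyl group on C9 and an exocyclic oxygen on S6. On the right-hand side of each stand two molecules: sulfur dioxide, made of S6, O2 and the exocyclic oxygen, and an open-chain diene with the carbon sequence C1, C7, C9, C4. C4-S6 breaks and C1-O2 breaks, so the ring is gone. C4-C9 rises to a double bond, C7-C1 rises to a double bond and O2-S6 rises to a double bond, while C9-C7 drops to a single bond. The group that is changed stands on C7 on each side. In the methoxycarbonyl member, C7 bears a methoxycarbonyl group through its carbonyl carbon; in the acetoxymethyl member, C7 bears an acetoxymethyl group through its methylene carbon. The group therefore sits on an atom whose bonds change, and that atom is bonded to C1, the carbon of the broken C1-O2.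

The reaction energies compared are electronic ones, from the single level B3LYP-D3(BJ)/def2-SVP; structures are not part of the comparison: reactants and products are the gas-phase ones in both media; which member has the lower, that is the more negative, reaction energy is said only for differences above 1.0 kcal/mol; for both members the reaction energy is taken between the separate, relaxed molecules of the two sides, right-hand side less left-hand side. In the gas phase the reaction energy of the methoxycarbonyl member is 16.9 kcal/mol and that of the acetoxymethyl member 17.7 kcal/mol: a difference of 0.8 kcal/mol, too close to call. In a conductor-like polarizable continuum model of acetonitrile the methoxycarbonyl member shows a reaction energy of 18.3 kcal/mol, the acetoxymethyl member one of 17.1 kcal/mol, so that the acetoxymethyl member lies 1.2 kcal/mol lower. Run the acetoxymethyl member's reaction forwards and the methoxycarbonyl member's backwards, on paper: the energy of that exchange is the acetoxymethyl member's reaction energy less the methoxycarbonyl member's. The methoxycarbonyl member's reaction energy shifts by +1.4 kcal/mol between the gas phase and the conductor-like model of acetonitrile; the acetoxymethyl member's shifts by -0.6 kcal/mol; the difference was +0.8 kcal/mol and becomes -1.2 kcal/mol: a change of 2.0 kcal/mol. For 306 counted pairs from 266 reactions of the class, signs aside, the median is 0.6 kcal/mol for a reaction energy's shift and 0.3 kcal/mol for a difference's change, and 0.7 kcal/mol bounds the change in eight pairs out of ten; of 159 pairs with a lower member in the gas phase, that member is still the lower in the conductor-like model of acetonitrile in 140, the other one in none, and the call is too close in 19; the pairs counted for the class include this pair. If a further pair from the class is to be judged, estimate the difference in the conductor-like model of acetonitrile by the one in the gas phase; eight times out of ten the two lie within 0.7 kcal/mol; in 140 of the 159 ranked pairs the lower member stays the same; a difference changes by 0.3 kcal/mol in the median, a reaction energy on its own shifts by 0.6 kcal/mol: at least twice as much; the accuracy of the continuum model is not what these counts test. Carried over unchanged, this pair's difference would be off by 2.0 kcal/mol, outside the 0.7 kcal/mol allowed; in the gas phase no lower member can be named, while in the conductor-like model of acetonitrile the acetoxymethyl member lies lower.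

How often such an estimate holds was counted on some computed cases of the class; for further cases it may hold less often.

A basis as small as def2-SVP describes oxidised sulfur poorly. On the same geometries the more reliable ωB97M-V/def2-TZVP gives gas-phase reaction energies of +9.9 kcal/mol for the methoxycarbonyl member and +9.8 kcal/mol for the acetoxymethyl member.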